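What happens when `ClC1=CC=CCC1` meets `C=CC(N)=O`: how many products are there, and how high is the barrier to each?

Let us begin with what the routes share. Every route starts from the same two molecules, the diene `Cl[C:6]1=[CH:2][CH:1]=[CH:3]CC1` and the alkene `NC(=O)[CH:8]=[CH2:7]`. In the diene, C6 bears the chlorine and C3 carries a hydrogen, and these two carbons are the ends of the diene. In the alkene, C8 bears the amide group and C7 is the methylene end. Each end of the diene has to join one end of the alkene, and there are two ways to pair them. In the ortho pairing, C6-C8 and C3-C7 form, and the carbon with the amide group comes to stand beside the carbon with the chlorine. In the meta pairing, C6-C7 and C3-C8 form, and the methylene C7 stands between C6 and C8.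

The remaining changes are common to both pairings. C6-C2 and C1-C3 each drop to a single bond, C2-C1 rises to a double bond, and C8-C7 drops to a single bond. Each pairing also goes by two names, endo and exo. Within a pairing the bonds are the same, and the stereochemistry of the product differs. The four paths lead to these products: endo ortho to `NC(=O)[C@H]1C[C@H]2C=C[C@]1(Cl)CC2`, endo meta to `NC(=O)[C@@H]1C[C@]2(Cl)C=C[C@H]1CC2`, exo meta to `NC(=O)[C@H]1C[C@]2(Cl)C=C[C@H]1CC2` and exo ortho to `NC(=O)[C@H]1C[C@@H]2C=C[C@@]1(Cl)CC2`. Two questions stand open. Does the barrier tell ortho from meta? Does it tell endo from exo?

Take the transition states before any energy, where the reacting atoms form a ring of six atoms on each path. To speak of how far a bond has come, we need a convention: bond orders are Wiberg bond orders in the IAO basis and charges are IAO charges, at B3LYP-D3(BJ)/def2-SVP. Start with the endo ortho path, where C6-C8 and C3-C7 are the new bonds: the two forming bonds have made 35% of their change in bond order on average at the transition state of the endo ortho path. Next comes the endo meta path, with C6-C7 and C3-C8 as the new bonds: the two forming bonds have made 35% of their change in bond order on average at the transition state of the endo meta path. The exo meta path has those same new bonds, and the two forming bonds have made 35% of their change in bond order on average at the transition state of the exo meta path. The exo ortho path returns to C6-C8 and C3-C7, and the two forming bonds have made 35% of their change in bond order on average at the transition state of the exo ortho path. Placing these points along the way from reactants to products, the transition state is early in all four paths.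

Now for the heights. The level is ωB97M-V/def2-TZVP//B3LYP-D3(BJ)/def2-SVP in the gas phase and the energies are given in electronic energy, unless something else is named; a barrier is counted from the separated molecules. The endo ortho path has a 16.4 kcal/mol barrier in electronic energy above the separated molecules at ωB97M-V/def2-TZVP//B3LYP-D3(BJ)/def2-SVP in the gas phase on the endo ortho path. The endo meta path comes to a 17.9 kcal/mol barrier in electronic energy above the separated molecules at ωB97M-V/def2-TZVP//B3LYP-D3(BJ)/def2-SVP in the gas phase on the endo meta path. The exo meta path shows an 18.2 kcal/mol barrier in electronic energy above the separated molecules at ωB97M-V/def2-TZVP//B3LYP-D3(BJ)/def2-SVP in the gas phase on the exo meta path. The exo ortho path has a 16.9 kcal/mol barrier in electronic energy above the separated molecules at ωB97M-V/def2-TZVP//B3LYP-D3(BJ)/def2-SVP in the gas phase on the exo ortho path. Across the four paths the calculation gives a range of 1.8 kcal/mol between the lowest and the highest value of the barrier in electronic energy above the separated molecules at ωB97M-V/def2-TZVP//B3LYP-D3(BJ)/def2-SVP in the gas phase in the series.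

Do the two ortho paths stand apart? Set side by side, the barrier in electronic energy above the separated molecules at ωB97M-V/def2-TZVP//B3LYP-D3(BJ)/def2-SVP in the gas phase of the endo ortho path and that of the exo ortho path lie 0.5 kcal/mol apart, which counts as about the same. As a verdict, the endo ortho path and the exo ortho path lie too close to name a winner.

What about the pairing? Hold the name at endo and change the pairing: from the endo ortho path to the endo meta path the barrier in electronic energy above the separated molecules at ωB97M-V/def2-TZVP//B3LYP-D3(BJ)/def2-SVP in the gas phase goes up by 1.5 kcal/mol, from 16.4 kcal/mol to 17.9 kcal/mol. Among the exo paths, the barrier in electronic energy above the separated molecules at ωB97M-V/def2-TZVP//B3LYP-D3(BJ)/def2-SVP in the gas phase on the exo meta path, 18.2 kcal/mol, is higher than that on the exo ortho path, 16.9 kcal/mol. Changing both name and pairing, from the exo meta path to the endo ortho path the barrier in electronic energy above the separated molecules at ωB97M-V/def2-TZVP//B3LYP-D3(BJ)/def2-SVP in the gas phase goes down by 1.8 kcal/mol, from 18.2 kcal/mol to 16.4 kcal/mol.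

How do the transition states themselves differ? Begin with how evenly the two new bonds form. In rising order of the synchronicity at the transition state: the endo ortho path, 0.76, and the exo ortho path, 0.78, about the same; the exo meta path, 0.86, and the endo meta path, 0.87, about the same. Which of the two ortho bonds has come further at each saddle point? C3-C7 is further along than C6-C8 at the transition state of the endo ortho path, and C3-C7 is further along than C6-C8 at the transition state of the exo ortho path. And what does C8, the carbon with the amide group, carry? The ortho paths show a charge of -0.20 e on C8 at the transition state of the endo ortho path and a charge of -0.22 e on C8 at the transition state of the exo ortho path. The meta paths show a charge of -0.21 e on C8 at the transition state of the endo meta path and a charge of -0.21 e on C8 at the transition state of the exo meta path.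

Finally, look at the products your question began with. The endo ortho path ends with a reaction energy on the endo ortho path of -38.5 kcal/mol in electronic energy between the separate, relaxed molecules of the two sides at ωB97M-V/def2-TZVP//B3LYP-D3(BJ)/def2-SVP in the gas phase. For its meta partner the calculation has a reaction energy on the endo meta path of -39.2 kcal/mol in electronic energy between the separate, relaxed molecules of the two sides at ωB97M-V/def2-TZVP//B3LYP-D3(BJ)/def2-SVP in the gas phase. The exo meta path comes to a reaction energy on the exo meta path of -39.9 kcal/mol in electronic energy between the separate, relaxed molecules of the two sides at ωB97M-V/def2-TZVP//B3LYP-D3(BJ)/def2-SVP in the gas phase. The exo ortho path has a reaction energy on the exo ortho path of -40.1 kcal/mol in electronic energy between the separate, relaxed molecules of the two sides at ωB97M-V/def2-TZVP//B3LYP-D3(BJ)/def2-SVP in the gas phase.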